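Read the drawing for the groups on and next to the reacting atoms: `N[CH:4]1N[C:5]1(O)[OH:8].C[CH:6]=[CH2:2]>>C[CH:6]([CH3:2])[CH:4](N)N[C:5](O)=[O:8]`. Steps of two public data sets, computed anew, with the same pattern of forming, breaking and order-changing bonds between the same elements make up its class.

One molecule, `N[CH:4]1N[C:5]1(O)[OH:8]`, is a three-membered ring of C4, C5 and a nitrogen that carries one hydrogen. C4 bears an amino group and one hydrogen. C5 bears two hydroxyl groups, and O8 with H8 makes up one of them. The partner, `[CH2:2]=[CH:6]C`, is propene. Its double bond joins C6, which bears a methyl group and one hydrogen, to C2, a methylene end.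

Four atoms of the ring compound take part: C4, C5, O8 and H8. Two atoms of propene take part: C6 and C2. Two bonds form and two break. C4-C5 breaks, and this opens the three-membered ring at its carbon-carbon edge. The ring nitrogen stays bonded to both C4 and C5. C4-C6 forms, joining that ring carbon to the inner alkene carbon. O8-H8 breaks, and H8 passes to the methylene end, where C2-H8 forms. C5-O8 rises to a double bond. C6-C2 drops to a single bond. At the saddle point the reacting atoms form a ring of six atoms: H8, O8, C5, C4, C6 and C2.

In the product, `C[CH:6]([CH3:2])[CH:4](N)N[C:5](=[O:8])O`, no ring remains: C6 now bears two methyl groups and is joined to C4, which holds the amino group and the former ring nitrogen, and C5 is the carbon of a carbamic acid, with a carbon-oxygen double bond, one hydroxyl group and that nitrogen.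

Electronic energies in the gas phase, barriers from the separated molecules; both levels on geometries from B3LYP-D3(BJ)/def2-SVP. This step's barrier reads 39.5 kcal/mol at B3LYP/def2-SVP and 32.0 kcal/mol at B3LYP-D3(BJ)/def2-SVP, a move by -7.5 kcal/mol. Eight of ten of the 68 steps of its class computed alike show a move between -8.1 kcal/mol and -5.6 kcal/mol, with a median of -6.6 kcal/mol: this step lies inside that span. Add the class's median to a barrier at B3LYP/def2-SVP: in eight of ten or more of these steps the sum lay within 1.5 kcal/mol of the barrier at B3LYP-D3(BJ)/def2-SVP; on a next step of the class allow for as much. This step's own sum, 32.9 kcal/mol, misses its barrier at B3LYP-D3(BJ)/def2-SVP by 0.9 kcal/mol: within the allowance; without the median added the miss is 7.5 kcal/mol; this step is one of the 68 steps counted.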